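`[Au+:2]<-1(<-[C:4](C)#[C:5]1c1cc(S(NC(c2ccc(cc2)C(C)C)=O)(=O)=O)ccc1[NH2:3])<-[C:1]1N(c2c(cc(C)cc2C)C)CCN1c1c(cc(cc1C)C)C`

Our organic partner is an aniline with a propynyl group on the ring carbon next to the amino group, and gold holds it side-on through C4 and C5. We write the step from this gold alkyne complex to an indolium with gold on C5: `[Au+:2]<-1(<-[C:4](C)#[C:5]1c1cc(S(NC(c2ccc(cc2)C(C)C)=O)(=O)=O)ccc1[NH2:3])<-[C:1]1N(c2c(cc(C)cc2C)C)CCN1c1c(cc(cc1C)C)C>>[Au:2]([C:5]1=[C:4]([NH2+:3]c2c1cc(cc2)S(NC(c1ccc(C(C)C)cc1)=O)(=O)=O)C)<-[C:1]1N(c2c(cc(cc2C)C)C)CCN1c1c(C)cc(C)cc1C`. The step is the attack of an ortho heteroatom on an aryl alkyne bound to gold. The attacking atom is the amino nitrogen N3, and para to it the ring carries a sulfonyl group whose nitrogen bears a para-isopropylbenzoyl group. The source of both energies and geometries is OrbMol v2 (a neural network potential). In the starting complex Au2 carries a dimesityl imidazolidinylidene carbene. In the drawing C4-N3 forms, and Au2-C4 breaks. At the finish, N3, C4, C5 and the aryl carbons that carried N3 and C5 make up a five-membered ring, with the methyl group on C4, gold on C5 and both hydrogens still on N3. The whole is a singly charged cation, computed without a counterion.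

How far apart are C4 and N3 as the ring forms, and where does gold go meanwhile? C4-N3 is 2.27 Å at the top and 1.52 Å at the finish. Au2-C4 passes from 2.26 Å through 2.71 Å at the top to 3.05 Å. At the outset Au2-C5 is 2.26 Å, at the top 2.08 Å, at the finish 2.04 Å. What happens to the alkyne carbons and to the angles around C5? C5-C4 moves from 1.23 Å through 1.26 Å at the top to 1.33 Å. The angle Au2-C5-C4 is 74° at the outset, 106° at the top and 128° at the finish. Only this one step of the cycle was calculated. Now, what does the passage cost? OrbMol v2 approximates ωB97M-V/def2-TZVPD, and a small network taught at that level on similar steps corrected its electronic energies. The angle C1-Au2-C5 is 178° both at the top and at the finish. The zero is the first minimum, in gas-phase electronic energy, if nothing else is said. The path crosses a saddle point 16.4 kcal/mol above the start in electronic energy. The barrier belongs to a single initial conformer. The board also carries a free energy barrier of 16.4 kcal/mol at 298 K and one atmosphere (low modes after Grimme). The correction enters the electronic energy only, and the thermal terms are the potential's own. Counted from the start, the final form is 1.6 kcal/mol lower in electronic energy. Zero-point energy is left out of the electronic energies. In free energy at 298 K, end minus start is 2.7 kcal/mol. We note as well a return barrier of 18.0 kcal/mol in electronic energy.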